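The groups around the reacting atoms can be read directly from the drawn reaction, `C[C:7]1=[CH:8][C:4](=O)[C@H:2]1C1CC1>>C/[C:7]([CH:8]=[C:4]=O)=[CH:2]\C1CC1`. On the left stands a four-membered carbocycle, closed through C2, C4, C8 and C7 in that sequence. C4 is the carbonyl carbon. Its neighbour C2 is the one saturated ring carbon: it bears a hydrogen and a cyclopropyl group, and it is the stereocentre of the reactant. On the other side of the ring, C7 carries a methyl group and is doubly bonded to C8, which bears a hydrogen. The reactant is therefore a cyclobutenone, with C2 between the carbonyl carbon and the methyl-bearing alkene carbon.

On the right the four-membered ring is gone. The same four carbons form an open chain, C2, C7, C8, C4, and the chain ends in the oxygen on C4. As drawn, one bond breaks, C4-C2, and no new bond forms between separate atoms. Two curved arrows describe the bookkeeping: the electron pair of C4-C2 passes into C7-C2, and the pi pair of the C8-C7 double bond passes into C4-C8. C4 carries two double bonds in the product, one to oxygen and one to C8. That unit is a ketene, and with the alkene attached at C8 the product is a vinylketene. The methyl group stays on C7, the cyclopropyl group stays on C2, and the cyclopropane ring is drawn intact on both sides. C2 is a stereocentre no longer, and the C7-C2 double bond is drawn with a defined geometry.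

How high does the calculation place the saddle point between these two structures? Energies are electronic, at B3LYP-D3(BJ)/def2-SVP; the barrier is counted from the minimum at the reactant end of the path; each number in a solvent rests on single points at the gas-phase geometries and is set against the gas phase; 0.5 kcal/mol or less counts as about the same. For the opening of this ring the calculation finds a barrier of 24.4 kcal/mol in the gas phase. Acetonitrile raises the barrier by 1.7 kcal/mol in the conductor-like model and raises it by 1.8 kcal/mol in SMD. Toluene raises the barrier by 0.9 kcal/mol in the conductor-like model and raises it by 1.2 kcal/mol in SMD. Acetonitrile leaves the barrier 0.8 kcal/mol above where toluene leaves it, both in the conductor-like model. The charges are IAO charges. The labelled atoms are, as drawn, the carbonyl carbon C4, the cyclopropyl-bearing C2, the methyl-bearing C7 and the ring carbon C8: C4-C2 breaks, C4-C8 and C7-C2 each rise to a double bond, and C8-C7 drops to a single bond. Signs aside, the labelled atoms bear 0.15 e more charge at the transition state than at the reactant end of the path. In every 100 steps computed alike whose labelled atoms bear over 0.10 e more charge, signs aside, at the transition state, acetonitrile in the conductor-like model lowers the barrier in 64, raises it in 16 and leaves it about the same in 20: this step belongs to the 16 with the higher barrier; in SMD acetonitrile raises this step's barrier.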